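In the reactant `COC(=O)C[CH-:4][N+:6](C)(C)[CH2:3][CH3:9]`, C4 bears the formal negative charge and N6, bonded to it, bears the formal positive charge. A methylene group links C4 to the carbonyl carbon of a methyl ester. N6 carries two methyl groups and an ethyl group: C3 is the methylene carbon of that ethyl group, bonded to N6, and C9 is its methyl carbon, with H9 as one of the three hydrogens there. The step as drawn is `COC(=O)C[CH-:4][N+:6](C)(C)[CH2:3][CH3:9]>>[CH2:9]=[CH2:3].COC(=O)C[CH2:4][N:6](C)C`. As drawn, from left to right, this step is an alpha',beta elimination of a free ammonium ylide over five centres, the ylide carbon taking the beta hydrogen, giving an alkene and a tertiary amine. Two molecules stand on the product side. One is ethene, `[CH2:9]=[CH2:3]`, built from C3 and C9. The other is `COC(=O)C[CH2:4][N:6](C)C`, a methyl ester whose two-carbon chain ends in a dimethylamino group, with N6 as the nitrogen of the tertiary amine. The new bond on the product side is H9-C4: C4 has one hydrogen in the reactant and two in the amine, the former H9 being the new one. Gone are H9-C9 and C3-N6, two bonds broken in the same step. C9-C3 rises to a double bond. Both C4 and N6 are formally uncharged on the product side. In the reactant, C4 and C9 are linked through N6 and C3, a path of three bonds. The level is B3LYP-D3(BJ)/def2-SVP in the gas phase, for geometries and harmonic frequencies too; the class is one in which one molecule becomes two; both reaction energies are differences between the separate, relaxed molecules of the two sides, product side less reactant side; 298.15 K, every species an ideal gas at 1 atm. This step has an electronic reaction energy of -33.0 kcal/mol; in free energy it stands at -49.2 kcal/mol: a correction of -16.2 kcal/mol. By itself the entropy term is -13.7 kcal/mol: each of the two products has translation and rotation of its own, where the one reactant had a single share; the remaining -2.5 kcal/mol of the correction comes from zero-point energy and thermal enthalpy. Class aside, over 8,144 computed steps in which one molecule becomes two, none larger than 24 non-hydrogen atoms, the corrections have their median at -15.1 kcal/mol; -17.1 kcal/mol to -13.3 kcal/mol holds four in five; for a step whose class is not counted, that gives: electronic reaction energy less 15.1 kcal/mol, margin 2.0 kcal/mol. The margin is too narrow for some kinds of splitting, though, which take off about 18 kcal/mol. Within the class, over 34 counted steps, the correction has its median at -14.8 kcal/mol; -15.4 kcal/mol to -14.6 kcal/mol holds four of five; this step's own correction lies under that range. For a further step of the class: take 14.8 kcal/mol off its electronic reaction energy to obtain the one in free energy; margin 0.6 kcal/mol (how far that range reaches from its median); the margins told here describe the correction's spread, not the reaction energy's accuracy. On this step the coarser rule gives -48.1 kcal/mol against -49.2 kcal/mol computed: 1.1 kcal/mol apart, inside the coarser rule's margin of 2.0 kcal/mol. The class's rule on this step: -33.0 kcal/mol less 14.8 kcal/mol gives -47.8 kcal/mol, 1.4 kcal/mol from the computed -49.2 kcal/mol, outside the class's margin of 0.6 kcal/mol; the nearer estimate is the coarser one.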